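`O=[c:2]1[o:6][c:1](-c2ccc(C(F)(F)F)cc2)[n:7][n:8]1C1CC1`

Start with what hangs on the ring, which has five atoms. C1 carries a phenyl ring with a trifluoromethyl group at its para position. N8 carries a cyclopropyl group. C2 bears the carbonyl oxygen and stands between O6 and N8, while O6 links C2 to C1. N7 has no substituent and links C1 to N8. The step as drawn is `O=[c:2]1[o:6][c:1](-c2ccc(C(F)(F)F)cc2)[n:7][n:8]1C1CC1>>O=[C:2]=[O:6].FC(F)(F)c1ccc([C:1]#[N+:7][N-:8]C2CC2)cc1`. As drawn, from left to right, this step is a loss of carbon dioxide from a 1,3,4-oxadiazol-2(3H)-one to a nitrile imine. Two bonds break, C1-O6 and N8-C2. C2, O6 and the carbonyl oxygen make up the carbon dioxide, and C1, N7 and N8 make up the chain of the nitrile imine.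

From these structures the forecaster reasoned that C1-O6 should stretch first. It argued that N7 would donate its lone pair into C1, and that O6 would leave in a fragment stabilised by the carbonyl. The forecaster thought N8-C2 the stronger bond and expected it to follow once the carbon dioxide had begun to pull away. It pictured the first bond as essentially broken before the second let go, and it concluded that the path would run in two stages. The forecaster reasoned that the ring would lose its conjugation and give a high-energy dipole, so the transition state should be late. It inferred the size of the barrier from the strong heating that such thermolyses were thought to need.

The setting, unless another is named: electronic energy, B3LYP-D3(BJ)/def2-SVP, the gas phase, with a barrier measured from the minimum at the reactant end of the path. Throughout, by bond order is meant the Wiberg bond order in the IAO basis. Watch C1-O6 and N8-C2 along the computed path: the point at 3% of the stretch of the path in which the bonds change has an electronic energy at B3LYP-D3(BJ)/def2-SVP in the gas phase of 15.2 kcal/mol above the minimum at the reactant end of the path, with 1.52 Å for C1-O6 (bond order 0.95), 1.39 Å for N8-C2 (1.09).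

Where does the transition state lie? 54% of the stretch of the path in which the bonds change lies before the transition state. How far have the two breaking bonds got at that point? The blind forecast that the transition state would be late holds: at the transition state the two breaking bonds stand, on average, at 69% of their change in bond order; under 40% counts as early and over 60% as late, so it is late; the per cent of the stretch measures something else, the place on the way.

Do C1-O6 and N8-C2 change together or one after the other? The blind forecast that C1-O6 would change before N8-C2 along the path holds: along the path N8-C2 lags behind C1-O6. In the calculation, C1-O6 is half changed at 28% of the stretch of the path in which the bonds change, and N8-C2 is half changed at 54% of that stretch. The shape of the path comes next. The blind forecast that the path would run in two stages does not hold: along the path the bonds change in one stage.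

For the height of the transition state, the calculation has a barrier that comes to 62.7 kcal/mol in electronic energy above the minimum at the reactant end of the path at ωB97M-V/def2-TZVP//B3LYP-D3(BJ)/def2-SVP in the gas phase. Beside it stands a barrier that comes to 55.7 kcal/mol in electronic energy above the minimum at the reactant end of the path at B3LYP-D3(BJ)/def2-SVP in the gas phase. The blind forecast of 33.0 kcal/mol for the barrier in electronic energy above the minimum at the reactant end of the path at B3LYP-D3(BJ)/def2-SVP in the gas phase lies 22.7 kcal/mol under the calculated value.

Next look at C1-O6 and N8-C2 beyond the transition state: the point at 98% of the stretch of the path in which the bonds change has an electronic energy at B3LYP-D3(BJ)/def2-SVP in the gas phase of 48.4 kcal/mol above the minimum at the reactant end of the path, with 2.92 Å for C1-O6 (bond order 0.01), 2.22 Å for N8-C2 (0.13). The point at 98% of that stretch is not the path's end: its energy stands 7.2 kcal/mol above the minimum at the product end of the path. The calculation gives a 41.2 kcal/mol reaction energy in electronic energy between the minima at the two ends of the path at B3LYP-D3(BJ)/def2-SVP in the gas phase.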